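`c1ccc(cc1Nc1c2c(cccc2)[n:5]nc1)Br.c1c([CH2:8][Br:2])ccc(c1)F`

Two bonds change in this step: N5-C8 forms and C8-Br2 breaks, in the reaction as drawn, `c1ccc(cc1Nc1c2c(cccc2)[n:5]nc1)Br.c1c([CH2:8][Br:2])ccc(c1)F>>c1c(cc(Nc2c3ccccc3[n+:5]([CH2:8]c3ccc(cc3)F)nc2)cc1)Br.[Br-:2]`. What happens here is an SN2 attack on an alkyl halide by a pyridine-type nitrogen.

Let us look at what stands around those atoms. C8 is a methylene carbon, and it carries Br2 and a benzene ring with a fluorine para to C8. The substrate has two fused six-membered rings, one of which holds two adjacent nitrogens. N5 is the nitrogen of that pair which is bonded to a fusion carbon. The carbon across the ring from N5 carries an amino nitrogen, and that nitrogen links to a bromophenyl ring, with the bromine meta to it. This second bromine has no label, and neither changing bond touches it. On the right of the board, N5 bears a formal positive charge, and Br2 stands alone as bromide.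

That leaves us with some open questions. How far is C8 from each of its two partners at the transition state? How much bonding do those two contacts have there? Which partner gives electrons? And how high does the barrier lie?

We begin with the lengths. The reactant gives us a C8-Br2 distance of 1.96 Å at the reactant end of the path. The saddle point shows 1.92 Å for N5-C8 and 2.61 Å for C8-Br2 at the saddle. The product has N5-C8 measuring 1.49 Å in the path's last minimum.

Now for the bonding at the transition state. We note that GFN2-xTB yielded charges and Wiberg bond orders. We write up N5-C8 with a bond order of 0.44 in the transition structure, and beside it C8-Br2 with a bond order of 0.35.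

What about the electrons? In the calculation, the substrate has given up charge at the transition state, and the fluorobenzyl bromide has taken up charge at the transition state.

Now we can turn to the height. Behind both energies and geometries stands OrbMol v2 (a neural network potential). Here, gas-phase free energy (298 K, 1 atm, low modes after Grimme) is meant, counted from the partners' complex, unless said otherwise. The calculation gives this step a 33.4 kcal/mol barrier. The path began from one initial conformer. The potential aims to copy ωB97M-V/def2-TZVPD.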